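I start with what is drawn: `CCC[CH2:3][OH:9].C[C@@H](C(F)(F)F)[CH:7]=[O:6]>>CCC[CH:3]=[O:9].C[C@@H](C(F)(F)F)[CH2:7][OH:6]`. C3 carries a propyl group, H3 and O9. O9 carries H9. C7 sits in a carbonyl group, double-bonded to O6. Next to C7 stands a carbon with a methyl group and a trifluoromethyl group. No bond at that carbon changes as drawn. The propyl group stays as it is too. Now I read the changes off the labels. H3-C3 breaks and O9-H9 breaks. H3-C7 forms and H9-O6 forms. C3-O9 rises to a double bond. C7-O6 drops to a single bond. So both named hydrogens leave one molecule and land on the other. I commit to that reading. The step drawn here, read from left to right, is an uncatalysed transfer of two hydrogens from an alcohol to a carbonyl group.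

What would one expect from these structures? The forecaster reasoned that H9 would run cheaply between two oxygens and move first. The forecaster argued that H3 would have to bridge two carbons, and that this costly move would lag. The forecaster concluded that the path would run in two stages. The forecaster judged that the barrier would be paid for by the move of H3 between neutral carbons. The forecaster pictured the saddle near the middle of the path, so the transition state should be central.

Time for the calculation. Here the level is B3LYP-D3(BJ)/def2-SVP in the gas phase, energies are told in electronic energy and a barrier is measured from the complex of the two partners, save where something else is named. By bond order is meant the Wiberg bond order in the IAO basis.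

Where does the transition state lie? The transition state is reached at 52% of the stretch of the path in which the bonds change. The blind forecast that the transition state would be central holds: judged by how far the bond changes have come at the transition state, 49% on average (under 40% early, over 60% late), the transition state is central; the per cent of the stretch says where it lies on the way, which is another measure.

I read the bonds around H3 and H9 at this saddle point. At 52% of the stretch of the path in which the bonds change, the electronic energy at B3LYP-D3(BJ)/def2-SVP in the gas phase is 25.5 kcal/mol above the complex of the two partners, with H3-C7 at 1.32 Å (bond order 0.48), H9-O6 at 1.24 Å (0.39), H3-C3 at 1.35 Å (0.44), O9-H9 at 1.15 Å (0.48). How do the two bonds at H3 stand there? H3-C3 and H3-C7 are about equally far along at the transition state. And the two at H9? At the transition state, H9-O6 and O9-H9 are about equally far along.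

How high is the climb? The calculation gives a barrier that comes to 30.4 kcal/mol in electronic energy above the complex of the two partners at ωB97M-V/def2-TZVP//B3LYP-D3(BJ)/def2-SVP in the gas phase. Along the path itself I read a barrier that comes to 25.5 kcal/mol in electronic energy above the complex of the two partners at B3LYP-D3(BJ)/def2-SVP in the gas phase. The blind forecast of 35.0 kcal/mol for the barrier in electronic energy above the complex of the two partners at B3LYP-D3(BJ)/def2-SVP in the gas phase was 9.5 kcal/mol too high.

Do H3-C3 and O9-H9 go one after the other? Along the path H3-C3 and O9-H9 change together. On the shape of the path: the blind forecast that the path would run in two stages does not hold: along the path the bonds change in one stage. Turning to H9-O6 and H3-C7, the forecast that H9-O6 would change before H3-C7 along the path has the numbers leaning against it: the bond orders at the transition state put H3-C7 ahead, though the lead is not wide enough on every measure for a firm call.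

I go on along the path and look at H3-C7 and H9-O6 once more. At 98% of the stretch of the path in which the bonds change, the electronic energy at B3LYP-D3(BJ)/def2-SVP in the gas phase is 6.6 kcal/mol above the complex of the two partners, with H3-C7 at 1.10 Å (bond order 0.88), H9-O6 at 0.98 Å (0.76), H3-C3 at 1.84 Å (0.06), O9-H9 at 1.62 Å (0.11). The path goes on beyond the point at 98% of that stretch: the energy there is still 10.8 kcal/mol above the minimum at the product end of the path. For the whole step I get a reaction energy that comes to -4.2 kcal/mol in electronic energy between the minima at the two ends of the path at B3LYP-D3(BJ)/def2-SVP in the gas phase.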